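Start with the bonds, as you read them in `C[CH:1](C)[S:2][S@@:9](c1ccc(Br)cc1)=[O:5]>>C[C:1](C)=[S:2].Brc1ccc([S:9][OH:5])cc1`: you have to make H1-O5, and you have to break H1-C1 and S2-S9. As drawn, from left to right, this step is a syn elimination of a thiosulfinate over five centres, giving a thiocarbonyl compound and a sulfenic acid. What is the reactant, then? You have an isopropyl group joined through C1 to S2, and S2 joined to S9, a sulfur drawn with a double bond to O5 and a single bond to a para-bromophenyl ring. S9 is drawn as a stereocentre. What sits at C1? Two methyl groups, H1 and S2. Where does the hydrogen have to go? From C1 to O5, and O5 stands three bonds away from C1, along the chain through S2 and S9. At the saddle point the reacting atoms form a ring of five atoms, H1 included. And what is new in the two products? C1-S2 rises to a double bond, and C1 bears no hydrogen now. S9-O5 drops to a single bond, and O5 now bears the former H1. S9 is left with O5 and the aryl ring as its two partners. Barriers from the reactant at its lowest located minimum, in electronic energy, in the gas phase, on geometries optimised at B3LYP-D3(BJ)/def2-SVP. 17.2 kcal/mol at B3LYP-D3(BJ)/def2-SVP, 30.0 kcal/mol at ωB97M-V/def2-TZVP: this step's barrier moves by +12.8 kcal/mol between the two. Its class, 96 steps computed alike, has a median of +10.6 kcal/mol for that change, with eight of ten from +9.5 kcal/mol to +11.8 kcal/mol: this step lies over the upper end of that span. On a next step computed alike the B3LYP-D3(BJ)/def2-SVP barrier and the class's median together estimate the barrier that ωB97M-V/def2-TZVP would give, allowance 1.2 kcal/mol: in the class itself that held for eight of ten or more of the steps. With nothing added this step's barriers at B3LYP-D3(BJ)/def2-SVP and at ωB97M-V/def2-TZVP lie 12.8 kcal/mol apart; with the median added the sum reads 27.8 kcal/mol and misses by 2.2 kcal/mol: outside the allowance. The 96 steps counted do not include this step.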